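A: Take `C[N+:5](C)([O-:4])[CH2:2][C:9]#[C:8]C1CCCC1>>C[N:5](C)[O:4][C:8](C1CCCC1)=[C:9]=[CH2:2]`: C8-O4 has to form and C2-N5 has to break.

B: Does O4 part from N5 along the way?

A: As drawn, O4 and N5 are bonded on both sides. The formal charges on N5 and O4 stand on the left alone. C8 carries the five-membered carbon ring on both sides, and the two methyl groups stay on N5.

B: And the carbons in between?

A: C9-C2 rises to a double bond. C8-C9 is a triple bond on the left and a double bond on the right. The step drawn here, read from left to right, is a [2,3] shift of propargylamine N-oxides to O-allenyl hydroxylamines.

B: Where do the structures for the energies come from?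

A: The saddle point and the minima on both sides were optimised at B3LYP-D3(BJ)/def2-SVP in the gas phase. Every other level is a single point on those structures.

B: Then three things are open. How high is the barrier at each level? What does the reaction energy come to at each? And how far does each level stand from the level of the optimisation?

A: To fix the terms, the level is B3LYP-D3(BJ)/def2-SVP in the gas phase, the energies are given in electronic energy and a barrier is counted from the reactant at its lowest located minimum, unless something else is named. The calculation starts with a 13.1 kcal/mol barrier in electronic energy above the reactant at its lowest located minimum at B3LYP-D3(BJ)/def2-SVP in the gas phase.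

B: Now the other levels, one at a time?

A: Next stands a 13.6 kcal/mol barrier in electronic energy above the reactant at its lowest located minimum at B3LYP/def2-SVP//B3LYP-D3(BJ)/def2-SVP in the gas phase. With a different basis set comes a 14.6 kcal/mol barrier in electronic energy above the reactant at its lowest located minimum at B3LYP/6-31G(d)//B3LYP-D3(BJ)/def2-SVP in the gas phase.

B: And the remaining names?

A: The next entry is a 15.8 kcal/mol barrier in electronic energy above the reactant at its lowest located minimum at PBE0-D3(BJ)/def2-SVP//B3LYP-D3(BJ)/def2-SVP in the gas phase. After it stands an 18.7 kcal/mol barrier in electronic energy above the reactant at its lowest located minimum at ωB97X-D/def2-SVP//B3LYP-D3(BJ)/def2-SVP in the gas phase. The series closes with a 24.6 kcal/mol barrier in electronic energy above the reactant at its lowest located minimum at M06-2X/6-311+G(d,p)//B3LYP-D3(BJ)/def2-SVP in the gas phase.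

B: Now the other end of the path, with the product in place. What separates it from the reactant?

A: The calculation arrives at a reaction energy that comes to -19.8 kcal/mol in electronic energy between the reactant and the product, each at its lowest located minimum at B3LYP-D3(BJ)/def2-SVP in the gas phase. Next stands a reaction energy that comes to -20.7 kcal/mol in electronic energy between the reactant and the product, each at its lowest located minimum at B3LYP/def2-SVP//B3LYP-D3(BJ)/def2-SVP in the gas phase, and then a reaction energy that comes to -18.8 kcal/mol in electronic energy between the reactant and the product, each at its lowest located minimum at B3LYP/6-31G(d)//B3LYP-D3(BJ)/def2-SVP in the gas phase. The series continues with a reaction energy that comes to -19.0 kcal/mol in electronic energy between the reactant and the product, each at its lowest located minimum at PBE0-D3(BJ)/def2-SVP//B3LYP-D3(BJ)/def2-SVP in the gas phase. After it comes a reaction energy that comes to -19.2 kcal/mol in electronic energy between the reactant and the product, each at its lowest located minimum at ωB97X-D/def2-SVP//B3LYP-D3(BJ)/def2-SVP in the gas phase. It closes with a reaction energy that comes to -10.9 kcal/mol in electronic energy between the reactant and the product, each at its lowest located minimum at M06-2X/6-311+G(d,p)//B3LYP-D3(BJ)/def2-SVP in the gas phase.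

B: Back to the saddle point, then, and the third question, in the same order of levels.

A: Going from B3LYP-D3(BJ)/def2-SVP to B3LYP/def2-SVP//B3LYP-D3(BJ)/def2-SVP, in electronic energy in the gas phase, moves the barrier, counted from the reactant at its lowest located minimum, by 0.5 kcal/mol: the two values count as about the same.

B: And with the different basis set?

A: Going from B3LYP-D3(BJ)/def2-SVP to B3LYP/6-31G(d)//B3LYP-D3(BJ)/def2-SVP, in electronic energy in the gas phase, raises the barrier, counted from the reactant at its lowest located minimum, by 1.5 kcal/mol (this shift includes the effect of dropping the dispersion correction).

B: The next name?

A: Going from B3LYP-D3(BJ)/def2-SVP to PBE0-D3(BJ)/def2-SVP//B3LYP-D3(BJ)/def2-SVP, in electronic energy in the gas phase, raises the barrier, counted from the reactant at its lowest located minimum, by 2.7 kcal/mol.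

B: And the one after it?

A: Going from B3LYP-D3(BJ)/def2-SVP to ωB97X-D/def2-SVP//B3LYP-D3(BJ)/def2-SVP, in electronic energy in the gas phase, raises the barrier, counted from the reactant at its lowest located minimum, by 5.6 kcal/mol.

B: That leaves one level.

A: Going from B3LYP-D3(BJ)/def2-SVP to M06-2X/6-311+G(d,p)//B3LYP-D3(BJ)/def2-SVP, in electronic energy in the gas phase, raises the barrier, counted from the reactant at its lowest located minimum, by 11.5 kcal/mol.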